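Look at the bonds that have to be made and broken in `Clc1ccc([C:2]2=[CH:1][C:8](=[O:6])[C:10](=[O:3])[O:7]2)cc1>>Clc1ccc([C:2]([CH:1]=[C:8]=[O:6])=[O:7])cc1.[C-:10]#[O+:3]`. What do you see? Two bonds break, O7-C10 and C10-C8, and no link forms between atoms that were apart. Both breaks sit at C10, so C10 leaves with O3 as its one partner.

What does the ring look like as drawn? You can count five ring atoms: C1, C2, C8, C10 and O7. C2 carries the para-chlorophenyl group, C1 carries the one hydrogen, and C1-C2 is the ring's carbon-carbon double bond. C8 and C10 are neighbouring carbonyl carbons, C8 bearing O6 and C10 bearing O3. O7 links C10 to C2, so C10 is the carbonyl carbon of a cyclic ester and O7 is its ring oxygen.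

Now ask what each atom has to become. Take O7 next: with C10 gone, it has C2 as its one neighbour, and O7-C2 rises to a double bond. That makes C2 a ketone carbon holding the aryl ring. C1-C2 drops to a single bond. C8-C1 rises to a double bond, and C8 ends with double bonds to both C1 and O6, which is the central carbon of a ketene. And C10? Its two ring bonds are gone, and C10-O3 rises to a triple bond. That is carbon monoxide, drawn with a formal minus on C10 and a formal plus on O3.

Check the atoms for yourself. The chain left behind runs from the aryl ring through C2 and C1 to C8, with O7 on C2 and O6 on C8. The aryl ring, its chlorine and the hydrogen on C1 stay as they were, and one ring has given two molecules.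

How high does the path reach on the way to these two products?

Energies are electronic, at B3LYP-D3(BJ)/def2-SVP; the barrier is counted from the minimum at the reactant end of the path; each number in a solvent rests on single points at the gas-phase geometries and is set against the gas phase; 0.5 kcal/mol or less counts as about the same. For this step the calculation gives a barrier of 28.2 kcal/mol in the gas phase. In the conductor-like model acetonitrile raises the barrier by 3.5 kcal/mol and toluene raises it by 1.9 kcal/mol. In SMD acetonitrile raises the barrier by 4.8 kcal/mol and toluene raises it by 3.0 kcal/mol. The two continuum models part most for acetonitrile: SMD gives a barrier 1.3 kcal/mol higher than the conductor-like model. By charge is meant the IAO charge. The labelled atoms are the ring carbons C1, C2, C8 and C10, the ring oxygen O7 and the carbonyl oxygens O3 and O6, and the bonds that change at them are O7-C10, C10-C8, O7-C2, C10-O3, C8-C1, C1-C2 and O6-C8. The labelled atoms bear about as much charge, whatever its sign, at the transition state as at the reactant end of the path. In every 100 steps computed alike whose labelled atoms bear about as much charge, signs aside, at the transition state, acetonitrile in the conductor-like model lowers the barrier in 47, raises it in 18 and leaves it about the same in 35: this step belongs to the 18 with the higher barrier; in SMD acetonitrile raises this step's barrier.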